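`[CH:8]#[N+:7][NH-:1].COC[C:6](C(=O)OC)=[CH2:3]`

One hydrogen sits on C8 and one on N1, two hydrogens sit on C3, and a methoxymethyl group and a methyl ester group sit on C6: `[CH:8]#[N+:7][NH-:1].COC[C:6](C(=O)OC)=[CH2:3]>>COC[C@:6]1(C(=O)OC)[CH:8]=[N:7][NH:1][CH2:3]1`.

As drawn, from left to right, this step is a 1,3-dipolar cycloaddition of a nitrile imine to an alkene.

What are the two molecules on the left? One of them, `[CH:8]#[N+:7][NH-:1]`, is an open chain of three heavy atoms. C8 is triple-bonded to N7, which bears a formal positive charge, and N7 is single-bonded to N1, which bears a formal negative charge. The other, `[CH2:3]=[C:6](COC)C(=O)OC`, has C6 double-bonded to C3, a methylene end.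

What stands on the right? The product, `COC[C@:6]1(C(=O)OC)[CH:8]=[N:7][NH:1][CH2:3]1`, is one neutral molecule built on a ring of five atoms, three carbons and two adjacent nitrogens. It is drawn as a single mirror-image form, with its stereocentre at C6.

Which bonds are new, and which are gone? C8-C6 forms, joining the carbon of the chain to the substituted alkene carbon. N1-C3 forms, joining the nitrogen end of the chain to the methylene end. The triple bond is gone: C8-N7 drops to a double bond. The alkene double bond is gone as well: C6-C3 drops to a single bond. The formal charges on N7 and N1 are gone too.

One set of geometries, optimised at B3LYP-D3(BJ)/def2-SVP, serves both levels; reaction energies are differences between the separate, relaxed molecules of the two sides; electronic energies in the gas phase are used throughout.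

For this step the calculation gives a reaction energy of -61.6 kcal/mol at B3LYP-D3(BJ)/def2-SVP and of -54.9 kcal/mol at B3LYP-D3(BJ)/def2-TZVP; that is a shift of +6.7 kcal/mol.

Within the class, over 323 counted steps, the same change of level shifts the reaction energy by +6.8 kcal/mol in the median, by +5.8 kcal/mol to +9.1 kcal/mol in eight of ten; this step, one of those counted, lies inside that span.

For a further step of this class, add 6.8 kcal/mol to its reaction energy at B3LYP-D3(BJ)/def2-SVP to estimate the one at B3LYP-D3(BJ)/def2-TZVP, allowing 2.3 kcal/mol (how far that span reaches from its median); what the margin covers is the shift's spread among the counted steps, not the error of either level.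

Applied to this step, the rule turns -61.6 kcal/mol into -54.8 kcal/mol (plus 6.8 kcal/mol); at B3LYP-D3(BJ)/def2-TZVP the calculation gives -54.9 kcal/mol, a gap of 0.1 kcal/mol, inside the margin. On the same geometries the more reliable ωB97M-V/def2-TZVP gives this step a reaction energy of -66.7 kcal/mol.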